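On first seeing `O=[C:4]1[CH2:9][C@H:3]2O[C@@H:6]12`, the forecaster thought of a four-membered carbon ring coming apart. That ring is made of C4, C9, C3 and C6, with a carbonyl oxygen on C4 and an ether oxygen bridging C3 and C6, and the bridge closes a three-membered ring on one edge of the four-membered one. In the step under discussion C4-C9 breaks and C3-C6 breaks. C4-C6 rises to a double bond, and C9-C3 rises to a double bond as well. The bridging oxygen stays attached to both C3 and C6, so the product is one open chain, `O=[C:4]=[CH:6]O[CH:3]=[CH2:9]`.

The forecaster reasoned that C3-C6, the bond shared by the two rings, should be the weakest one in the skeleton. It expected that bond to stretch ahead of the other. The forecaster argued that the character developing on C3 would be stabilised by the neighbouring ether oxygen, and that the character on C6 would be stabilised by the carbonyl group on C4. C4-C9 was expected to lag, since in the forecaster's view the cumulated double bond could form only once C3-C6 had given way. At the transition state the shared bond should therefore be strongly stretched, while C4-C9 should be only somewhat elongated. On the position of the transition state the forecaster thought that an energy-releasing step would pull it toward the reactant side, but that the already long leading bond should offset this, and its guess was a central one. For the barrier, the forecaster reasoned that opening a four-membered ring would normally be costly, and that the stabilisation of the partly broken bond should bring the cost to an intermediate value.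

Geometry comes before energy in what the calculation has to say. The reacting atoms form a ring of four atoms at the saddle point. The optimised structures have C4-C9 measuring 1.56 Å at the reactant end of the path and C4-C9 measuring 1.89 Å at the transition state. For this bond, the forecast of 1.80 Å for C4-C9 came out 0.09 Å too short, which counts as a hit. The bond common to the two rings is found with C3-C6 measuring 1.49 Å at the reactant end of the path and C3-C6 measuring 1.95 Å at the transition state. The forecast of 2.20 Å for C3-C6 came out 0.25 Å too long.

How far each bond has come is a question for bond orders; by bond order is meant the Wiberg bond order in the IAO basis, by charge the IAO charge, at B3LYP-D3(BJ)/def2-SVP. The two bonds that break show a bond order of 0.51 for C4-C9 at the transition state and a bond order of 0.30 for C3-C6. The other two bonds of the reacting ring show a bond order of 1.38 for C4-C6 and a bond order of 1.33 for C9-C3. Expressed as progress, C4-C9 has made 46% of its change in bond order, and C3-C6 has made 69% of its change in bond order. Along the path the bonds change in one stage. In the computed average, the two breaking bonds have made 58% of their change in bond order on average at the transition state. As to where the saddle point lies, the blind forecast that the transition state would be central holds: the transition state is central.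

The energies remain, and a convention is needed for them: energies are given in electronic energy at M06-2X/def2-TZVP//B3LYP-D3(BJ)/def2-SVP in the gas phase, unless something else is named, and a barrier is counted from the minimum at the reactant end of the path. The two ends of the path are separated by a reaction energy of 3.8 kcal/mol in electronic energy between the minima at the two ends of the path at M06-2X/def2-TZVP//B3LYP-D3(BJ)/def2-SVP in the gas phase. At this level the step is uphill, so the forecaster's guess that it would release energy does not hold. The climb to the saddle point comes out as a 33.9 kcal/mol barrier in electronic energy above the minimum at the reactant end of the path at M06-2X/def2-TZVP//B3LYP-D3(BJ)/def2-SVP in the gas phase. The blind forecast of 28.0 kcal/mol for the barrier in electronic energy above the minimum at the reactant end of the path at M06-2X/def2-TZVP//B3LYP-D3(BJ)/def2-SVP in the gas phase came out 5.9 kcal/mol too low.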